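`COC(=O)c1ccc([S@@:8](=O)[O:1][CH2:5][CH:6]=[CH2:7])cc1`

At the transition state of this step the reacting atoms form a ring of five atoms: S8, O1, C5, C6 and C7. The reaction as drawn, for the 4-(methoxycarbonyl)phenyl member, is `COC(=O)c1ccc([S@@:8](=O)[O:1][CH2:5][CH:6]=[CH2:7])cc1>>COC(=O)c1ccc([S@:8](=O)([CH2:7][CH:6]=[CH2:5])=[O:1])cc1`. C7-S8 forms and C5-O1 breaks. C7-C6 drops to a single bond, and C6-C5 and O1-S8 each rise to a double bond. The allyl chain starts out tied to oxygen through C5 and ends up tied to sulfur through C7.

What has been changed? The partner reaction is `COc1cccc([S@@:8](=O)[O:1][CH2:5][CH:6]=[CH2:7])c1>>COc1cccc([S@:8](=O)([CH2:7][CH:6]=[CH2:5])=[O:1])c1`, the 3-methoxyphenyl member. The two differ only in the group on S8. That group sits directly on an atom that gains a bond, and it stands outside the ring of five. Does the change touch the barrier? Does it touch the bonds at the transition state? Does it touch the end of the step?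

The barrier comes before the rest. Unless something else is named, an energy here is an electronic energy at ωB97M-V/def2-TZVP on geometries from B3LYP-D3(BJ)/def2-SVP in the gas phase, and a barrier is counted from the reactant at its lowest located minimum. Across the pair, from the 3-methoxyphenyl member to the 4-(methoxycarbonyl)phenyl member the barrier in electronic energy above the reactant at its lowest located minimum at ωB97M-V/def2-TZVP//B3LYP-D3(BJ)/def2-SVP in the gas phase goes up by 1.3 kcal/mol, from 34.9 kcal/mol to 36.2 kcal/mol.

Now the transition states. The group stands on S8, and the new bond at that atom is C7-S8. How long is that bond in each member, and what charge sits on S8? Then comes C5-O1, the bond that is lost, with the charges on C7, C5 and O1. By bond order is meant the Wiberg bond order in the IAO basis, by charge the IAO charge, at B3LYP-D3(BJ)/def2-SVP. In the calculation, the two members are about the same in the C7-S8 distance, the C5-O1 distance, the charge on C7, the charge on C5, the charge on O1 and the charge on S8, all at the transition state.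

Which of the two bonds has come further in each member? At the transition state of the 4-(methoxycarbonyl)phenyl member, C7-S8 is less advanced than C5-O1. At the transition state of the 3-methoxyphenyl member, C7-S8 is less advanced than C5-O1.

Where along the path does the saddle point stand? In the computed paths, the transition state is central in both members.

Where does the step end? The products are `[CH2:5]=[CH:6][CH2:7][S:8](=O)(=[O:1])c1ccc(C(=O)OC)cc1` and `[CH2:5]=[CH:6][CH2:7][S:8](=O)(=[O:1])c1cccc(OC)c1`, each with two oxygens on S8 and the chain on sulfur through C7. For these two, the reaction energy in electronic energy between the reactant and the product, each at its lowest located minimum at ωB97M-V/def2-TZVP//B3LYP-D3(BJ)/def2-SVP in the gas phase for the 3-methoxyphenyl member, -12.6 kcal/mol, and that for the 4-(methoxycarbonyl)phenyl member, -11.7 kcal/mol, are about the same.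

How far does the effect on the barrier hang on the method? The barrier in electronic energy above the reactant at its lowest located minimum at B3LYP-D3(BJ)/def2-SVP in the gas phase for the 4-(methoxycarbonyl)phenyl member, 35.0 kcal/mol, is higher than that for the 3-methoxyphenyl member, 33.6 kcal/mol.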